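`CN(C)C(=O)C[CH2:2][C:7](=O)[N:3]=[N+:8]=[N-:1]>>CN(C)C(=O)C[CH2:2][N:3]=[C:7]=O.[N:8]#[N:1]`

`O=[C:7]([N:3]=[N+:8]=[N-:1])[CH2:2]CC(F)(F)F>>[N:1]#[N:8].O=[C:7]=[N:3][CH2:2]CC(F)(F)F`

The two reactions shown share their class: either one, taken from left to right as drawn, is a Curtius rearrangement.

One group is all that separates the two structures: the dimethylcarbamoyl member has a dimethylcarbamoyl group at the end of its chain, and the trifluoromethyl member has a trifluoromethyl group there. Left-hand side of each reaction: one molecule, an acyl azide. C7 carries the carbonyl oxygen and is bonded to C2, a methylene carbon, and to N3; N3, N8 and N1 make a chain of three nitrogens, with the formal positive charge on N8 and the negative one on N1. Right-hand side: two molecules. One is an isocyanate, with N3 bonded to both C2 and C7; the other is molecular nitrogen, just N8 and N1. Both members change the same bonds: C2-N3 forms, C2-C7 breaks, N3-N8 breaks, C7-N3 rises to a double bond, and N8-N1 rises to a triple bond. Now the changed group. On the left-hand side it is attached to an unlabelled methylene carbon, and that carbon is bonded to C2. So the group is on none of the atoms whose bonds change and next to none of them; one carbon lies between it and C2. The right-hand side has it in the same position, with C2 carrying N3 in place of C7.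

The same structures, those optimised at B3LYP-D3(BJ)/def2-SVP, are used at both levels; lower means further towards the negative; at 1.0 kcal/mol or less apart, two reaction energies are too close to call; both reaction energies are defined alike: the difference between the separate, relaxed molecules of the two sides, with the left-hand side subtracted; the reaction energies compared are electronic ones, for the gas phase. At M06-2X/def2-TZVP the reaction energy of the dimethylcarbamoyl member is -51.3 kcal/mol and that of the trifluoromethyl member -50.2 kcal/mol; the difference comes to 1.1 kcal/mol, and the lower value belongs to the dimethylcarbamoyl member. At ωB97M-V/def2-TZVP the dimethylcarbamoyl member shows a reaction energy of -51.5 kcal/mol, the trifluoromethyl member one of -50.5 kcal/mol: too close to call, the difference being 1.0 kcal/mol. The difference, the trifluoromethyl member's reaction energy less the dimethylcarbamoyl member's, is what a formal exchange would cost or give: the trifluoromethyl member's reaction forwards together with the dimethylcarbamoyl member's backwards. Between M06-2X/def2-TZVP and ωB97M-V/def2-TZVP the shifts in reaction energy are -0.2 kcal/mol for the dimethylcarbamoyl member, -0.3 kcal/mol for the trifluoromethyl member; that takes the difference from +1.1 kcal/mol to +1.0 kcal/mol: a change of 0.1 kcal/mol. For 297 pairs from 203 reactions of the class, by size, reaction energies shift by 0.2 kcal/mol in the median and differences change by 0.1 kcal/mol; eight in ten differences change by no more than 0.3 kcal/mol; of 143 pairs with a lower member at M06-2X/def2-TZVP, that member is still the lower at ωB97M-V/def2-TZVP in 138, the other one in none, and the call is too close in 5; that count includes this pair. For a pair of the class that was not counted, no correction is applied: the difference at M06-2X/def2-TZVP is taken over at ωB97M-V/def2-TZVP, and eight times out of ten that misses by 0.3 kcal/mol or less; the lower member stays the lower in 138 of 143 pairs that can be ranked; for a single reaction energy the median shift is 0.2 kcal/mol, two times the difference's 0.1 kcal/mol or more; the counts compare one setting with the other and give no verdict on either level. Held against that rule, this pair's difference changes by 0.1 kcal/mol, within the rule's 0.3 kcal/mol; and a ranking is possible at M06-2X/def2-TZVP (the dimethylcarbamoyl member lower) but not at ωB97M-V/def2-TZVP.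

How often such an estimate holds was counted on some computed cases of the class; for further cases it may hold less often.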